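Two bonds have to be made in `Fc1cccc([N:9]=[N+:2]=[N-:3])c1.C[C:6](C(=O)C(F)(F)F)=[CH2:4]>>C[C@:6]1(C(=O)C(F)(F)F)[N:9](c2cccc(F)c2)[N:2]=[N:3][CH2:4]1`: N9-C6 and N3-C4. N9 is the azide nitrogen that carries the fluorine-bearing ring, and N3 is the terminal azide nitrogen. C6 is the alkene carbon that bears the methyl group and the carbonyl group with its trifluoromethyl group, and C4 is the methylene end. No bond is drawn as breaking. N9-N2 drops to a single bond, and C6-C4 drops to a single bond. In the drawn product, C6, N9, N2, N3 and C4 make up a ring of five atoms.

As drawn, from left to right, this step is a 1,3-dipolar cycloaddition of an azide to an alkene.

The saddle point of this step has its reacting atoms in a ring of five atoms, and the carbonyl group on C6 is s-trans to the reacting C6-C4 double bond. That is one structure, yet several numbers can be called its barrier. Which kind of energy is meant, and from which zero is it counted? How far apart do the quoted values lie? Does the standard state matter?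

A convention has to come first. Unless the sentence names something else, read every energy as electronic energy at ωB97M-V/def2-TZVP on geometries from B3LYP-D3(BJ)/def2-SVP in the gas phase and every barrier as measured from the separated molecules. As the starting value for this step, the calculation gives a 16.8 kcal/mol barrier at ωB97M-V/def2-TZVP//B3LYP-D3(BJ)/def2-SVP in the gas phase, in electronic energy, above the separated molecules.

What does the zero-point correction do to that value? The step now stands at a 17.6 kcal/mol barrier at ωB97M-V/def2-TZVP//B3LYP-D3(BJ)/def2-SVP in the gas phase, in electronic energy with zero-point energy, above the separated molecules.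

Enthalpy is the next question. The enthalpy of activation is the enthalpy of the saddle point minus the enthalpy of the separated molecules at a chosen temperature. For this step the figure is a 17.2 kcal/mol barrier at ωB97M-V/def2-TZVP//B3LYP-D3(BJ)/def2-SVP in the gas phase, in enthalpy, above the separated molecules.

Where does free energy place the same saddle point, with every mode treated as harmonic? The calculation arrives at a 31.2 kcal/mol barrier at ωB97M-V/def2-TZVP//B3LYP-D3(BJ)/def2-SVP in the gas phase, in free energy (harmonic, 1 atm), above the separated molecules. Put as a shift, the barrier, counted from the separated molecules, rises by 14.4 kcal/mol when free energy (harmonic, 1 atm) takes the place of electronic energy at B3LYP-D3(BJ)/def2-SVP in the gas phase.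

What changes when the low modes get their own treatment? The saddle point then carries a 32.2 kcal/mol barrier at ωB97M-V/def2-TZVP//B3LYP-D3(BJ)/def2-SVP in the gas phase, in free energy (low modes after Grimme, 1 atm), above the separated molecules.

One choice remains open, the standard state, which can be given as a pressure or as a concentration. With harmonic modes, the concentration-based figure is a 29.3 kcal/mol barrier at ωB97M-V/def2-TZVP//B3LYP-D3(BJ)/def2-SVP in the gas phase, in free energy (harmonic, 1 M), above the separated molecules. With the low-mode treatment, the step has a 30.3 kcal/mol barrier at ωB97M-V/def2-TZVP//B3LYP-D3(BJ)/def2-SVP in the gas phase, in free energy (low modes after Grimme, 1 M), above the separated molecules.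

Where does the step lead, once the ring is closed?

The step has a -14.3 kcal/mol reaction energy at B3LYP-D3(BJ)/def2-SVP in the gas phase, in electronic energy, between the minima at the two ends of the path.

The step shows a -19.6 kcal/mol reaction energy at ωB97M-V/def2-TZVP//B3LYP-D3(BJ)/def2-SVP in the gas phase, in electronic energy, between the minima at the two ends of the path.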